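Take a look at the drawing and ask what sits on the reacting atoms: `C[N+:6](C)([CH2:3][CH3:9])[CH-:4]c1ccco1>>[CH2:9]=[CH2:3].C[N:6](C)[CH2:4]c1ccco1`. On the left, C4 carries a furan ring, joined through the ring carbon next to the ring oxygen, and N6 carries two methyl groups beside its ethyl group. As drawn, from left to right, this step is an alpha',beta elimination of a free ammonium ylide over five centres, the ylide carbon taking the beta hydrogen, giving an alkene and a tertiary amine.

Which atoms are the five centres? They are C4, N6, C3, C9 and H9. What is the molecule on the left? It is a single neutral ammonium ylide, with the formal positive charge on N6 and the formal negative charge on C4. In its ethyl group, C3 is the methylene carbon bonded to N6, and C9 is the methyl carbon, with H9 as one of its three hydrogens. What stands on the right? You find two molecules there. One is ethene, built from C3 and C9. The other is the tertiary amine, where N6 and C4 have lost their formal charges and C4 is a methylene carbon. Which bonds are new on the right? H9-C4 forms, and C9-C3 rises to a double bond. And which bonds are gone? H9-C9 breaks, and C3-N6 breaks.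

In this class one molecule becomes two; the two reaction energies told here are taken between the separate, relaxed molecules of the two sides, as the product side's energy less the reactant side's; energies, geometries and harmonic frequencies alike come from B3LYP-D3(BJ)/def2-SVP, gas phase. The electronic reaction energy of this step, -23.5 kcal/mol, becomes -26.9 kcal/mol with zero-point energy: the correction amounts to -3.4 kcal/mol. Every vibration keeps some energy even at absolute zero, its zero-point energy; where one molecule splits, some of its vibrations turn into translation and rotation of the two parts, which takes from the product side's zero-point energy. Class aside, over 8,144 computed steps in which one molecule becomes two, none larger than 24 non-hydrogen atoms, the corrections have their median at -3.8 kcal/mol; -5.0 kcal/mol to -2.4 kcal/mol holds four in five; where no class is known, take 3.8 kcal/mol off the electronic reaction energy and keep a margin of 1.4 kcal/mol. The 34 steps counted for this class have their median correction at -3.4 kcal/mol, and four in five of the corrections lie between -3.7 kcal/mol and -3.0 kcal/mol; this step lies inside that range. On a further step of the class the estimate of the reaction energy with zero-point energy is its electronic reaction energy less 3.4 kcal/mol, give or take 0.4 kcal/mol (how far that range reaches from its median); what the margin covers is the correction's spread, not the error of a reaction energy. On this step, by the count of molecules alone, -23.5 kcal/mol less 3.8 kcal/mol gives -27.3 kcal/mol, 0.4 kcal/mol from the computed -26.9 kcal/mol: inside the count's margin of 1.4 kcal/mol. The class's rule on this step: -23.5 kcal/mol less 3.4 kcal/mol gives -26.9 kcal/mol, which is the computed value to the tenth; here the class's rule comes nearer.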